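The bonds to be broken in `CC(=O)O[C:7]1=[CH:2][CH2:3][N:9]=[N:4][C@@H:8]1C>>CC(=O)O/[C:7]([CH:2]=[CH2:3])=[CH:8]\C.[N:9]#[N:4]` are C3-N9 and C8-N4, and the bonds that gain order are C3-C2, C7-C8 and N4-N9. The step drawn here, read from left to right, is a retro-Diels-Alder loss of dinitrogen from a 3,6-dihydropyridazine to a diene. The reactant `CC(=O)O[C:7]1=[CH:2][CH2:3][N:9]=[N:4][C@@H:8]1C` is a six-membered ring of four carbons and two nitrogens, joined in the sequence C7, C2, C3, N9, N4, C8 and back to C7. Its two ring double bonds are C2-C7 and N4-N9. C3 is a methylene carbon between C2 and N9, and C2 carries one hydrogen. C7 carries no hydrogen and bears the acetyloxy group through its ester oxygen. C8 is the stereocentre of the ring: it bears one hydrogen and a methyl group and is bonded to N4 and C7. N4 and N9 carry no hydrogen and no substituent, and each is bonded to one ring carbon and to the other nitrogen. The two bonds that break are the two links between this nitrogen pair and the chain of four carbons, so the ring opens at both ends of the pair and two molecules result. C2-C7 drops to a single bond, C3-C2 rises to a double bond, C7-C8 rises to a double bond, and N4-N9 rises to a triple bond. The products are dinitrogen, `N#N`, and the open-chain `[CH2:3]=[CH:2]/[C:7](=[CH:8]/C)OC(C)=O`. In the open chain, C3 is a methylene end, C7 bears the acetyloxy group, and C8 bears hydrogen and the methyl group, which is drawn on the same side of C7-C8 as the ester oxygen. Electronic energies in the gas phase, barriers from the reactant at its lowest located minimum; both levels on geometries from B3LYP-D3(BJ)/def2-SVP. This step's barrier reads 8.4 kcal/mol at B3LYP-D3(BJ)/def2-SVP and 11.7 kcal/mol at ωB97M-V/def2-TZVP, a move by +3.3 kcal/mol. Of its class 326 steps are computed alike: for them that move has a median of +3.3 kcal/mol, and eight of ten lie between +2.5 kcal/mol and +4.4 kcal/mol: this step lies inside that span. A next step of this class computed alike: its barrier at B3LYP-D3(BJ)/def2-SVP plus the class's median, give or take 1.1 kcal/mol, is what to expect at ωB97M-V/def2-TZVP: it held in eight of ten or more of these steps. Held against this step: the sum, 11.7 kcal/mol, lies 0.0 kcal/mol from the barrier at ωB97M-V/def2-TZVP, 11.7 kcal/mol: inside the allowance.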